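What bonds change in this step, and how high is its barrier?

Start with the drawing: `COC(=O)C[C:5](=[S:7])[O:4][c:8]1ccccc1>>COC(=O)C[C:5]([S:7][c:8]1ccccc1)=[O:4]`. On the left, C5 is the carbon of a thiocarbonyl group: it carries S7 by a double bond, O4 by a single bond, and a methylene group that links it to a methyl ester group. O4 carries C8, one carbon of a phenyl ring, and S7 has no other partner than C5.

The step drawn here, read from left to right, is a 1,3 shift of an aryl group from oxygen to sulfur in O-aryl thiono compounds.

The atoms O4, C5 and S7 form the chain that spans the shift, and C8 is bonded to its oxygen end on the left and to its sulfur end on the right. At C8, the bond C8-O4 breaks and the bond C8-S7 forms. At C5, O4-C5 rises to a double bond and C5-S7 drops to a single bond. The product is new in two places: C5 is now the carbon of a carbonyl group, and S7 bridges C5 and the phenyl ring through C8.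

Harmonic frequencies, geometries and energies all come from B3LYP-D3(BJ)/def2-SVP; an ideal gas, 1 atm, 298.15 K; both barriers are heights above the reactant at its lowest located minimum; throughout this class one molecule passes through the saddle point. The Gibbs free energy of activation is the electronic barrier plus the changes in zero-point energy and thermal enthalpy, plus the entropy term, which is minus the temperature times the change in entropy. This step's correction, -1.5 kcal/mol, is the barrier in free energy, 41.4 kcal/mol, less the electronic barrier, 42.9 kcal/mol. Among 253 steps of this class the correction runs from -1.8 kcal/mol to -0.4 kcal/mol in four cases of five, with -1.1 kcal/mol as its median; the step told here lies inside that range. Expect a further step's barrier in free energy to be its electronic barrier less 1.1 kcal/mol, with a margin of 0.7 kcal/mol, as in at least four of five counted steps of the class. Here: 41.8 kcal/mol with the median correction, 41.4 kcal/mol by the calculation: 0.4 kcal/mol apart, inside the margin.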